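The forecaster's first thought on seeing the structures was of what the carbonyl carbon would do. The step as drawn is `CC(C)[C:1]1=[C:7](Cl)[CH2:3][C:4](=[O:5])[CH2:9]1>>CC(C)[C:1]([C:7](Cl)=[CH2:3])=[CH2:9].[C-:4]#[O+:5]`. The step drawn here, read from left to right, is a cheletropic loss of carbon monoxide from a cyclic ketone to a diene. The five-membered ring of `CC(C)[C:1]1=[C:7](Cl)[CH2:3][C:4](=[O:5])[CH2:9]1` holds C1, which bears the isopropyl group, C7, which bears chlorine, the two methylene carbons C3 and C9, and the carbonyl carbon C4 with its oxygen O5. The carbonyl carbon is bonded to both methylene carbons, and each of these is bonded to one end of the ring double bond: C3 to C7, and C9 to C1. As drawn, C3-C4 and C9-C4 break, C3-C7 and C1-C9 rise to double bonds, and C7-C1 drops to a single bond. What remains is the diene `C=C(Cl)C(=C)C(C)C` beside `[C-]#[O+]`. The two methylene carbons carry no substituent themselves, but their neighbours in the ring differ, so the two bonds that break are not equivalent as drawn.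

The forecaster pictured C4 losing both ring bonds at once in a single transition state. The forecaster argued that two ring bonds would have to be broken while the carbon of the departing group should gain triple-bond character late. It judged that this enthalpic cost would be only partly offset by the translational entropy gained in the free energy. The forecaster reasoned from that balance to a free-energy barrier for the step.

The forecaster turned next to the difference between the two ends. It reasoned, mistakenly, that chlorine at C7 should stabilize partial radical or allylic character at C7 and C3 better than the alkyl group would at C1 and C9; radical character would in fact lie on the ends of the allyl unit (C3 and C1 on breaking C3-C4, C9 and C7 on breaking C9-C4), not on its middle carbon. It concluded that C3-C4 should be slightly more advanced in cleavage than C9-C4. The forecaster expected C3-C4 to be the longer of the two, with both bonds stretched past a normal single bond. The forecaster concluded that partial bond cleavage and partly formed diene conjugation would make the transition state central.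

What does the step cost? Barriers are counted from the reactant at its lowest located minimum; unless something else is named they are given in free energy (harmonic, 1 atm), in the gas phase, at ωB97M-V/def2-TZVP//B3LYP-D3(BJ)/def2-SVP. Between the two sides the calculation has a reaction energy in free energy (harmonic, 1 atm) between the separate, relaxed molecules of the two sides at ωB97M-V/def2-TZVP//B3LYP-D3(BJ)/def2-SVP in the gas phase that comes to 13.8 kcal/mol. The climb itself comes out as a 56.6 kcal/mol barrier in free energy (harmonic, 1 atm) above the reactant at its lowest located minimum at ωB97M-V/def2-TZVP//B3LYP-D3(BJ)/def2-SVP in the gas phase. The blind forecast of 45.0 kcal/mol for the barrier in free energy (harmonic, 1 atm) above the reactant at its lowest located minimum at ωB97M-V/def2-TZVP//B3LYP-D3(BJ)/def2-SVP in the gas phase lies 11.6 kcal/mol under the calculated value.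

What kind of path leads over that summit? The path runs in one stage, through a structure with a single imaginary frequency of 505i cm-1.

How far have the two ring bonds stretched? On the side of the chlorine-bearing carbon, the optimised structures show a C3-C4 distance of 1.53 Å at the reactant end of the path and then a C3-C4 distance of 2.13 Å at the transition state. The forecast of 2.28 Å for C3-C4 is 0.15 Å longer than the calculated value and counts as a hit.

The side of the isopropyl-bearing carbon has a C9-C4 distance of 1.53 Å at the reactant end of the path and then a C9-C4 distance of 2.11 Å at the transition state. The forecast of 2.18 Å for C9-C4 is 0.07 Å longer than the calculated value and counts as a hit.

Lengths are one measure, and electron counts between atoms are another: the bond orders are of Wiberg's kind, in the IAO basis and the charges are IAO charges, at B3LYP-D3(BJ)/def2-SVP. The two ring bonds to the carbonyl carbon show a C3-C4 bond order of 0.40 at the transition state and a C9-C4 bond order of 0.41. Within the carbon chain of the coming diene, the computed structure has a C3-C7 bond order of 1.41, a C1-C9 bond order of 1.40 and a C7-C1 bond order of 1.36. The departing group shows a C4-O5 bond order of 2.25.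

How do the charges on the atoms involved compare along the way? The carbonyl carbon appears as C4 with a charge of 0.40 e at the reactant end of the path and then C4 with a charge of 0.21 e at the transition state. One methylene end has C3 with a charge of -0.31 e at the reactant end of the path and then C3 with a charge of -0.28 e at the transition state. The other has C9 with a charge of -0.30 e at the reactant end of the path and then C9 with a charge of -0.27 e at the transition state.

The motion over the summit can be read from the imaginary mode: of the stretching of the two breaking bonds in the imaginary mode, C3-C4 makes up 49%. At the transition state, C3-C4 and C9-C4 are about equally far along, with a synchronicity of 1.00 at the transition state. Last comes the position of the summit along the path. The two breaking bonds have made 58% of their change in bond order on average at the transition state. The blind forecast that the transition state would be central holds: this is a central transition state.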